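For the reaction `COC(=O)[C:9]#[N+:4][N-:1]C.Cl[C:3]#[CH:5]>>COC(=O)[c:9]1[n:4][n:1](C)[c:3](Cl)[cH:5]1`, which bonds change at its one saddle point, and how high is the barrier in each setting of the calculation?

Two bonds have to be made, C9-C5 and N1-C3, and none has to be broken outright. C9-N4 and C5-C3 are the two triple bonds as drawn, and in the product each of them stands as a bond of the ring. N4-N1 joins the two nitrogens in the reactant and stays inside the ring in the product.

The structures show where these bonds come from. In `COC(=O)[C:9]#[N+:4][N-:1]C` the reacting atoms make a chain of three: C9 bears the ester group and is triply bonded to N4, N4 carries the positive formal charge, and N1 carries the negative formal charge and the methyl group. In `Cl[C:3]#[CH:5]` there are two reacting atoms: C3 bears the chlorine and C5 bears the hydrogen. The ends of the chain are C9 and N1, and the ends of the alkyne are C5 and C3, so joining end to end closes a ring, C9 to C5 on one side and N1 to C3 on the other.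

The product is `COC(=O)[c:9]1[n:4][n:1](C)[c:3](Cl)[cH:5]1`, a five-membered ring that runs C9, N4, N1, C3, C5 and back to C9. The chlorine on C3 stands next to the methyl-bearing N1, the ester group on C9 stands next to N4, which carries no substituent, and C5 keeps its hydrogen between C9 and C3. Neither formal charge remains as drawn, and every atom of the two reactants is in the product. At the saddle point the reacting atoms form a ring of five atoms.

Energies are electronic, at B3LYP-D3(BJ)/def2-SVP; the barrier is counted from the complex of the two partners; each number in a solvent rests on single points at the gas-phase geometries and is set against the gas phase; 0.5 kcal/mol or less counts as about the same.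

The calculation finds for this step a barrier of 10.1 kcal/mol in the gas phase.

For acetonitrile, the conductor-like model raises the barrier by 1.3 kcal/mol; SMD raises it by 1.4 kcal/mol.

For toluene, the conductor-like model raises the barrier by 0.7 kcal/mol; SMD raises it by 0.7 kcal/mol.

Acetonitrile leaves the barrier 0.6 kcal/mol above where toluene leaves it, both in the conductor-like model.

The charges are IAO charges.

The labelled atoms are C9, N4 and N1 of the ester-bearing reactant and C3 and C5 of the chlorine-bearing reactant; C9-C5 and N1-C3 form, and C9-N4, C5-C3 and N4-N1 are the ring bonds whose order changes.

The labelled atoms bear 0.14 e less charge, whatever its sign, at the transition state than at the reactant end of the path.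

Take 100 steps computed alike whose labelled atoms bear over 0.10 e less charge, signs aside, at the transition state: acetonitrile in the conductor-like model lowers the barrier in 31 of them, leaves it about the same in 35 and raises it in 34; this step is among the 34 with the higher barrier; in SMD acetonitrile raises this step's barrier.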